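If one saddle point can be quoted as several different numbers, which number is "the barrier" of this step?

Take the structures first: `C/[CH:3]=[N+:7](/C)[O-:5].O=[N+]([O-])[C:9]1=[CH:2]CCC1>>C[C@@H:3]1[N:7](C)[O:5][C@:9]2([N+](=O)[O-])CCC[C@H:2]12`. C9 carries the nitro group and belongs to a five-membered carbon ring. C2, its neighbour in the double bond, carries one hydrogen. C3 carries a methyl group and one hydrogen, and it is double-bonded to N7. N7 carries a second methyl group and O5, with a formal positive charge on N7 and a formal negative charge on O5. Two bonds form, C3-C2 and O5-C9. C3-N7 drops to a single bond, and so does C2-C9. The product has two five-membered rings that share an edge.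

As drawn, from left to right, this step is a 1,3-dipolar cycloaddition of a nitrone to an alkene.

The group on the reacting carbon of the ring sits under the dipole's middle atom, and the ring that holds the reacting double bond points away from that atom.

The forecaster reasoned that losing the conjugation between the nitro group and the double bond should raise the cost of the step. It also thought that a fully substituted C9 should add to that cost. The ring alkene would resist pyramidalising at both carbons. For the reaction energy, the forecaster reasoned that two sigma bonds replacing two pi bonds should be strongly exothermic. It thought that the new fused ring and the quaternary centre should temper that gain.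

First, a convention: the setting, unless another is named: electronic energy, ωB97M-V/def2-TZVP//B3LYP-D3(BJ)/def2-SVP, the gas phase, with a barrier measured from the separated molecules.

For this saddle point the calculation finds a 12.6 kcal/mol barrier in electronic energy above the separated molecules at ωB97M-V/def2-TZVP//B3LYP-D3(BJ)/def2-SVP in the gas phase.

On this barrier, the blind forecast of 15.0 kcal/mol for the barrier in electronic energy above the separated molecules at ωB97M-V/def2-TZVP//B3LYP-D3(BJ)/def2-SVP in the gas phase was 2.4 kcal/mol too high.

Now go through the kinds of energy in turn. Counting the zero-point vibrations gives a 14.6 kcal/mol barrier in electronic energy with zero-point energy above the separated molecules at ωB97M-V/def2-TZVP//B3LYP-D3(BJ)/def2-SVP in the gas phase.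

Next comes a 13.7 kcal/mol barrier in enthalpy above the separated molecules at ωB97M-V/def2-TZVP//B3LYP-D3(BJ)/def2-SVP in the gas phase.

The next kind is the one that enters the rate of a step: the gap between the saddle point and the starting point once heat and the motions of the molecules at a given temperature are counted.

The first value of this kind is a 28.9 kcal/mol barrier in free energy (harmonic, 1 atm) above the separated molecules at ωB97M-V/def2-TZVP//B3LYP-D3(BJ)/def2-SVP in the gas phase.

Changing the treatment of the low modes brings a 29.0 kcal/mol barrier in free energy (low modes after Grimme, 1 atm) above the separated molecules at ωB97M-V/def2-TZVP//B3LYP-D3(BJ)/def2-SVP in the gas phase.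

Changing the standard state brings a 27.0 kcal/mol barrier in free energy (harmonic, 1 M) above the separated molecules at ωB97M-V/def2-TZVP//B3LYP-D3(BJ)/def2-SVP in the gas phase.

With both changes in place, the step shows a 27.1 kcal/mol barrier in free energy (low modes after Grimme, 1 M) above the separated molecules at ωB97M-V/def2-TZVP//B3LYP-D3(BJ)/def2-SVP in the gas phase.

Then there is the starting point of the count. The two partners also settle into a shared minimum before they react, and that minimum is a starting point of its own.

From the complex, the calculation puts the saddle point at a 22.0 kcal/mol barrier in electronic energy above the complex of the two partners at ωB97M-V/def2-TZVP//B3LYP-D3(BJ)/def2-SVP in the gas phase.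

The same zero in free energy gives a 26.5 kcal/mol barrier in free energy (harmonic, 1 M) above the complex of the two partners at ωB97M-V/def2-TZVP//B3LYP-D3(BJ)/def2-SVP in the gas phase.

Finally, where does the step lead?

The path has a reaction energy that comes to -26.7 kcal/mol in electronic energy between the minima at the two ends of the path at ωB97M-V/def2-TZVP//B3LYP-D3(BJ)/def2-SVP in the gas phase.

It also has a reaction energy that comes to -20.0 kcal/mol in electronic energy between the minima at the two ends of the path at B3LYP-D3(BJ)/def2-SVP in the gas phase.

The two sides have a reaction energy that comes to -36.9 kcal/mol in electronic energy between the separate, relaxed molecules of the two sides at ωB97M-V/def2-TZVP//B3LYP-D3(BJ)/def2-SVP in the gas phase.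

The blind forecast of -30.0 kcal/mol for the reaction energy in electronic energy between the separate, relaxed molecules of the two sides at ωB97M-V/def2-TZVP//B3LYP-D3(BJ)/def2-SVP in the gas phase was 6.9 kcal/mol too high.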